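In `C/[N:4]=[CH:1]/[CH-:7][N+:9]#[C:6]c1ccc([N+](=O)[O-])cc1>>C[n:4]1[cH:1][cH:7][n:9][c:6]1-c1ccc([N+](=O)[O-])cc1`, a methyl group sits on N4 and a para-nitrophenyl group sits on C6, the two atoms at the ends of a chain of five.

As drawn, from left to right, this step is a ring closure of a C-imidoyl nitrile ylide to an imidazole.

What is the molecule on the left? It is an open chain that runs from N4 through C1, C7 and N9 to C6, and the nitrophenyl ring is the one ring in it. C1-N4 is drawn as a double bond, C7-C1 as a single bond and C6-N9 as a triple bond.

What charges does the drawing give it? Apart from those of the nitro group, there is a formal minus charge on C7 and a formal plus charge on N9, and the molecule is neutral overall.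

And the molecule on the right? It is an imidazole, a five-membered ring built from those same five atoms. The formal charges on C7 and N9 are gone from it.

Which bond is new, and which are lost? C6-N4 forms, and this new bond closes the ring. No bond breaks as drawn.

What becomes of the bonds along the former chain? With the ring drawn in alternating single and double bonds, C7-C1 rises to a double bond and C1-N4 drops to a single bond. C6-N9 passes from a triple bond to a double bond.

The two reaction energies told here are taken between the reactant and the product, each at its lowest located minimum, as the product side's energy less the reactant side's; throughout this class one molecule becomes another; energies, geometries and harmonic frequencies alike come from B3LYP-D3(BJ)/def2-SVP, gas phase; each species counts as an ideal gas at 1 atm, 298.15 K; what is called the entropy term is minus the temperature times the change of entropy: plus where entropy is lost, minus where it is gained. The correction of this step is +5.7 kcal/mol: its reaction energy is -58.3 kcal/mol in electronic energy and -52.6 kcal/mol in free energy. The correction splits into +2.3 kcal/mol from zero-point energy and thermal enthalpy and +3.4 kcal/mol from the entropy term. Over all 17,607 computed steps in which one molecule becomes another, whatever their class, none larger than 26 non-hydrogen atoms, the corrections have their median at +0.1 kcal/mol; -1.6 kcal/mol to +3.1 kcal/mol holds four in five; without a class to go by, the rule by the count of molecules gives the estimate: the electronic reaction energy itself, with a margin of 3.0 kcal/mol. Counting this class alone, 77 steps give a median correction of +4.9 kcal/mol, four in five between +3.8 kcal/mol and +5.8 kcal/mol; this step lies inside that range. Knowing the class sharpens the estimate: add 4.9 kcal/mol to the electronic reaction energy of a further step to reach the one in free energy, margin 1.1 kcal/mol (how far that range reaches from its median: at least four in five of the counted steps stay within that margin); both margins are on the correction between the two kinds of energy, neither on the level's own error. This step by the count of molecules: -58.3 kcal/mol unchanged, against -52.6 kcal/mol from the calculation, a gap of 5.7 kcal/mol, outside the count's margin of 3.0 kcal/mol. By the class's rule the estimate is -58.3 kcal/mol plus 4.9 kcal/mol, or -53.4 kcal/mol: a gap of 0.8 kcal/mol to the computed -52.6 kcal/mol, inside that rule's margin of 1.1 kcal/mol; here the class's rule comes nearer. B3LYP-D3(BJ)/def2-SVP puts this step's electronic reaction energy too high: on the same geometries ωB97M-V/def2-TZVP gives -67.9 kcal/mol.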